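`CCOC(=O)C[C@:5]1([O:1]CC)[N:8]=[N:2]1`

The bonds in question are C5-N8 and C5-N2, in the step `CCOC(=O)C[C@:5]1([O:1]CC)[N:8]=[N:2]1>>CCOC(=O)C[C:5][O:1]CC.[N:8]#[N:2]`. As drawn, from left to right, this step is a loss of dinitrogen from a diazirine to a carbene. The reactant `CCOC(=O)C[C:5]1([O:1]CC)[N:8]=[N:2]1` holds a three-membered ring made up of C5, N8 and N2, with a double bond between the two nitrogen atoms. C5 is the one carbon of that ring. Outside the ring it carries two substituents: an ethoxy group, bound through O1, and a methylene group whose other bond goes to the carbonyl carbon of an ethyl ester. Neither nitrogen atom bears a substituent. Both ring bonds at C5, C5-N8 and C5-N2, break in this step, and N8 and N2 leave as one molecule, `N#N`, in which they are joined by a triple bond as drawn. What is new in the other product, `CC[O:1][C:5]CC(=O)OCC`, is the open carbene centre at C5: the ring is gone, and this carbon now bears two bonds, one to O1 and one to the methylene carbon. The geometries come from B3LYP-D3(BJ)/def2-SVP; the barriers, electronic energies in the gas phase, count from the reactant at its lowest located minimum. -1.9 kcal/mol: by so much this step's barrier moves from M06-2X/def2-TZVP, 32.3 kcal/mol, to ωB97M-V/def2-TZVP, 30.4 kcal/mol. Among the 57 steps of its class computed alike the median move is -2.1 kcal/mol; between -2.4 kcal/mol and -1.8 kcal/mol lie eight of ten: this step lies inside that span. For a next step of this class computed alike, add the class's median to its barrier at M06-2X/def2-TZVP and allow 0.3 kcal/mol either way for the barrier at ωB97M-V/def2-TZVP: of the steps counted, eight of ten or more bear that out. Taken as it is, this step's barrier at M06-2X/def2-TZVP misses the one at ωB97M-V/def2-TZVP by 1.9 kcal/mol; adding the median gives 30.2 kcal/mol and leaves 0.2 kcal/mol: within the allowance. None of the 57 steps counted is this step.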